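`Cl[C:1]#[N+:5][N-:8]c1ccccc1.C[CH:3]=[CH2:2]`

Two bonds to make, C1-C2 and N8-C3, and none to break outright: `Cl[C:1]#[N+:5][N-:8]c1ccccc1.C[CH:3]=[CH2:2]>>C[C@H:3]1[N:8](c2ccccc2)[N:5]=[C:1](Cl)[CH2:2]1`. As drawn, from left to right, this step is a 1,3-dipolar cycloaddition of a nitrile imine to an alkene.

Left side, two molecules. The nitrile imine is a chain running from chlorine through C1, N5 and N8 to a phenyl ring: C1 carries the chlorine and is triple-bonded to N5, N5 carries a formal plus charge, and N8 carries a formal minus charge and the phenyl ring. The other molecule is propene: C2 is its methylene end, C3 is the carbon bearing the methyl group and one hydrogen, and C2-C3 is its double bond.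

Right side, one molecule with no formal charges: a five-membered ring running C1, C2, C3, N8, N5 and back to C1. C2-C3 drops to a single bond. C1-N5 is drawn triple on the left and double on the right, and it is the one double bond in the ring. Regiochemistry as drawn: the phenyl-bearing nitrogen stands next to the methyl-bearing ring carbon, and the chlorine-bearing carbon next to the methylene. C3 is a stereocentre, drawn as a single enantiomer.

A reaction energy is the difference between the separate, relaxed molecules of the two sides; all energies are electronic energies in the gas phase; both levels are run on one set of geometries, from B3LYP-D3(BJ)/def2-SVP. This step's reaction energy is -63.6 kcal/mol at B3LYP/def2-SVP and -71.6 kcal/mol at B3LYP-D3(BJ)/def2-SVP: the reaction energy shifts by -8.0 kcal/mol. In this class, with 323 steps counted, the same change of level shifts the reaction energy by -7.1 kcal/mol in the median, by -9.2 kcal/mol to -5.6 kcal/mol in eight of ten; this step, one of those counted, lies inside that span. For a further step in this class, the class's rule gives that step's reaction energy at B3LYP-D3(BJ)/def2-SVP as the one at B3LYP/def2-SVP less 7.1 kcal/mol, give or take 2.1 kcal/mol (how far that span reaches from its median); that margin is on the change of level alone. Worked on this step, -63.6 kcal/mol less 7.1 kcal/mol makes -70.7 kcal/mol; at B3LYP-D3(BJ)/def2-SVP the calculation gives -71.6 kcal/mol; the two values lie 0.9 kcal/mol apart, inside the margin.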